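A: How high is the barrier of this step, and how far does the number differ from one level of theory to the next?

B: Start with the groups on the reacting atoms in `C1CC1[N+:9](=[CH2:8])[O-:2].C/[N:5]=[CH:3]/CCC#N>>C[N:5]1[CH2:8][N:9](C2CC2)[O:2][C@H:3]1CCC#N`. N9 carries a three-membered carbon ring, the methylene end C8 and O2, with a positive formal charge on N9 and a negative one on O2. In the partner, N5 carries a methyl group, and C3 carries a hydrogen and a chain of two methylene groups that ends in a cyano group. Two bonds form, C8-N5 and O2-C3, while C8-N9 and N5-C3 each drop to a single bond. The product holds a ring of five atoms: N5, C8, N9, O2 and C3.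

The step drawn here, read from left to right, is a 1,3-dipolar cycloaddition of a nitrone to an imine.

The saddle point and the minima on both sides were optimised at B3LYP-D3(BJ)/def2-SVP, and every other level here is a single point on those geometries. Two questions stand open. How high is the barrier at the level of the geometry, and what does each other level give for the same structures?

Our convention is the setting, unless another is named: electronic energy, B3LYP-D3(BJ)/def2-SVP, the gas phase, with a barrier measured from the separated molecules. The calculation finds a barrier that comes to 5.0 kcal/mol in electronic energy above the separated molecules at B3LYP-D3(BJ)/def2-SVP in the gas phase. Across the whole step stands a reaction energy of -22.3 kcal/mol in electronic energy between the separate, relaxed molecules of the two sides at B3LYP-D3(BJ)/def2-SVP in the gas phase.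

Now take the other levels in the order of their names, one functional after another. Next comes a barrier that comes to 5.1 kcal/mol in electronic energy above the separated molecules at B3LYP-D3(BJ)/6-31G(d)//B3LYP-D3(BJ)/def2-SVP in the gas phase. Beside that barrier stands a reaction energy of -23.0 kcal/mol in electronic energy between the separate, relaxed molecules of the two sides at B3LYP-D3(BJ)/6-31G(d)//B3LYP-D3(BJ)/def2-SVP in the gas phase. With B3LYP-D3(BJ)/def2-SVP as the reference, B3LYP-D3(BJ)/6-31G(d)//B3LYP-D3(BJ)/def2-SVP moves the barrier, counted from the separated molecules, by no more than 0.1 kcal/mol, in electronic energy in the gas phase: the two values count as about the same.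

The same basis set appears again in the next calculation, which yields a barrier that comes to 13.6 kcal/mol in electronic energy above the separated molecules at B3LYP/6-31G(d)//B3LYP-D3(BJ)/def2-SVP in the gas phase. For the two sides of the step, the calculation returns a reaction energy of -15.2 kcal/mol in electronic energy between the separate, relaxed molecules of the two sides at B3LYP/6-31G(d)//B3LYP-D3(BJ)/def2-SVP in the gas phase. With B3LYP-D3(BJ)/def2-SVP as the reference, B3LYP/6-31G(d)//B3LYP-D3(BJ)/def2-SVP gives a barrier, counted from the separated molecules, that is 8.6 kcal/mol higher, in electronic energy in the gas phase.

Now to another functional, taken one basis set after another. The first entry for it is a barrier that comes to 6.1 kcal/mol in electronic energy above the separated molecules at M06-2X/6-31G(d)//B3LYP-D3(BJ)/def2-SVP in the gas phase. Its companion for the whole step is a reaction energy of -31.2 kcal/mol in electronic energy between the separate, relaxed molecules of the two sides at M06-2X/6-31G(d)//B3LYP-D3(BJ)/def2-SVP in the gas phase. With B3LYP-D3(BJ)/def2-SVP as the reference, M06-2X/6-31G(d)//B3LYP-D3(BJ)/def2-SVP gives a barrier, counted from the separated molecules, that is 1.1 kcal/mol higher, in electronic energy in the gas phase.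

With the second basis set, the saddle point has a barrier that comes to 7.8 kcal/mol in electronic energy above the separated molecules at M06-2X/6-311+G(d,p)//B3LYP-D3(BJ)/def2-SVP in the gas phase. The whole step carries a reaction energy of -26.1 kcal/mol in electronic energy between the separate, relaxed molecules of the two sides at M06-2X/6-311+G(d,p)//B3LYP-D3(BJ)/def2-SVP in the gas phase. With B3LYP-D3(BJ)/def2-SVP as the reference, M06-2X/6-311+G(d,p)//B3LYP-D3(BJ)/def2-SVP gives a barrier, counted from the separated molecules, that is 2.8 kcal/mol higher, in electronic energy in the gas phase.

One functional remains, and it shares its basis set with the level of the geometry. Here the saddle point has a barrier that comes to 3.8 kcal/mol in electronic energy above the separated molecules at PBE0-D3(BJ)/def2-SVP//B3LYP-D3(BJ)/def2-SVP in the gas phase. The whole step comes out with a reaction energy of -29.1 kcal/mol in electronic energy between the separate, relaxed molecules of the two sides at PBE0-D3(BJ)/def2-SVP//B3LYP-D3(BJ)/def2-SVP in the gas phase. With B3LYP-D3(BJ)/def2-SVP as the reference, PBE0-D3(BJ)/def2-SVP//B3LYP-D3(BJ)/def2-SVP gives a barrier, counted from the separated molecules, that is 1.2 kcal/mol lower, in electronic energy in the gas phase.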